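`[CH:8]#[N+:7][O-:9].CC/[CH:6]=[CH:5]/C=O>>CC[C@@H:6]1[CH:8]=[N:7][O:9][C@H:5]1C=O`

`Cl[C:8]#[N+:7][O-:9].CC/[CH:6]=[CH:5]/C=O>>CC[C@@H:6]1[C:8](Cl)=[N:7][O:9][C@H:5]1C=O`

Taken from left to right as drawn, the one reaction is a 1,3-dipolar cycloaddition of a nitrile oxide to an alkene and so is the other.

Both members start from one and the same alkene, `CC/[CH:6]=[CH:5]/C=O`, and in both its partner reacts through the chain of C8, N7 and O9. On the left-hand side of the hydrogen member, the alkene stands with the nitrile oxide `[CH:8]#[N+:7][O-:9]`; on the left-hand side of the chloro member, it stands with the nitrile oxide `Cl[C:8]#[N+:7][O-:9]`. Each nitrile oxide has a C8-N7 triple bond, a positive formal charge on N7 and a negative one on O9. The right-hand side of the hydrogen member is the one molecule `CC[C@@H:6]1[CH:8]=[N:7][O:9][C@H:5]1C=O`, that of the chloro member `CC[C@@H:6]1[C:8](Cl)=[N:7][O:9][C@H:5]1C=O`. Each holds a five-membered ring of C5, C6, C8, N7 and O9 and carries no formal charges. In both members two bonds are new on the right-hand side, C8-C6 and O9-C5. C6-C5 drops to a single bond, and C8-N7 is drawn double there. No bond of the left-hand side is gone altogether. The one group that is changed stands on C8: a hydrogen atom in the hydrogen member, a chlorine atom in the chloro member. It is bonded to C8 on both sides, so it sits on an atom whose bonds change.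

Neither the kind of energy nor the medium changes: each number is an electronic reaction energy in the gas phase; at neither level is a structure relaxed again: reactants and products stand as optimised at B3LYP-D3(BJ)/def2-SVP; either member's reaction energy is a difference between the separate, relaxed molecules of the two sides: right-hand side less left-hand side; two reaction energies within 1.0 kcal/mol of each other are too close to call; otherwise the more negative one is named as the lower. The hydrogen member's reaction energy at B3LYP-D3(BJ)/def2-SVP amounts to -36.8 kcal/mol, the chloro member's to -48.6 kcal/mol; the difference comes to 11.8 kcal/mol, and the lower value belongs to the chloro member. At ωB97M-V/def2-TZVP the reaction energy of the hydrogen member is -44.2 kcal/mol and that of the chloro member -56.5 kcal/mol, so that the chloro member lies 12.3 kcal/mol lower. The difference, the chloro member's reaction energy less the hydrogen member's, is itself a reaction energy: that of a formal exchange, the chloro member's reaction run forwards and the hydrogen member's run backwards. The shifts from B3LYP-D3(BJ)/def2-SVP to ωB97M-V/def2-TZVP are -7.4 kcal/mol (the hydrogen member) and -7.9 kcal/mol (the chloro member); with its sign, the difference is -11.8 kcal/mol before and -12.3 kcal/mol after the change, 0.5 kcal/mol apart. From 961 reactions of this class 865 pairs were formed and counted: the median sizes are 7.1 kcal/mol for the shift of a reaction energy and 0.5 kcal/mol for the change of a difference; in eight pairs out of ten the change stays at 1.1 kcal/mol or less; 624 pairs can be ranked at B3LYP-D3(BJ)/def2-SVP, and at ωB97M-V/def2-TZVP the ranking is unchanged in 542, reversed in none and lost, as too close, in 82; this pair is part of that count. If the pair is a new one of this class, the difference at ωB97M-V/def2-TZVP can be put equal to the one at B3LYP-D3(BJ)/def2-SVP, a rule that is off by 1.1 kcal/mol or less eight times out of ten; the ranking is kept in 542 of 624 ranked pairs; for a single reaction energy the median shift is 7.1 kcal/mol, two times the difference's 0.5 kcal/mol or more; whether either level is right in itself, these counts do not say. This pair: a change of 0.5 kcal/mol in the difference, within the 1.1 kcal/mol that covers eight pairs in ten; at B3LYP-D3(BJ)/def2-SVP as at ωB97M-V/def2-TZVP, the lower reaction energy belongs to the chloro member.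

How often such an estimate holds was counted on some computed cases of the class; for further cases it may hold less often.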